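`C[N:7]([SiH3:4])[C:5](c1cccc(F)c1)=[O:1]`

Take the bonds to be made and broken, Si4-O1 and Si4-N7, straight from the labels of `C[N:7]([SiH3:4])[C:5](c1cccc(F)c1)=[O:1]>>C/[N:7]=[C:5](\c1cccc(F)c1)[O:1][SiH3:4]`. The step drawn here, read from left to right, is a 1,3-shift of a silyl group from nitrogen to oxygen. The reactant is a neutral tertiary amide. Its nitrogen, N7, has three neighbours: a methyl group, the silyl group through Si4, and the carbonyl carbon C5. Si4 carries three hydrogens and has N7 as its one neighbour other than hydrogen. C5 also has three neighbours: N7, the carbonyl oxygen O1 and a benzene ring. That ring bears a fluorine at the meta position, counted from the ring carbon attached to C5. O1 is bound to C5 alone, through the double bond of the carbonyl group, and it has no bond to silicon in the reactant. Four bonds change between the two sides of the drawing. Si4-N7 breaks and Si4-O1 forms, which hands the silyl group across the chain of N7, C5 and O1. N7-C5, drawn as a single bond in the amide, rises to a double bond. C5-O1 drops to a single bond. The product is a neutral silyl imidate and an isomer of the amide. New in it are the oxygen-silicon bond and the carbon-nitrogen double bond: O1 now bears Si4 and C5, while N7 bears the methyl group and C5. The hydrogens on Si4, the methyl group, the benzene ring and its fluorine appear on both sides as they were. Both barriers are electronic energies in the gas phase, counted from the reactant at its lowest located minimum, on geometries from B3LYP-D3(BJ)/def2-SVP. 10.9 kcal/mol at M06-2X/def2-TZVP, 10.1 kcal/mol at ωB97M-V/def2-TZVP: this step's barrier moves by -0.8 kcal/mol between the two. Eight of ten of the 137 steps of its class computed alike show a move between -1.7 kcal/mol and -0.6 kcal/mol, with a median of -1.3 kcal/mol: this step lies inside that span. In eight of ten or more of these steps the class's median, added to the barrier at M06-2X/def2-TZVP, gave the barrier at ωB97M-V/def2-TZVP to within 0.7 kcal/mol: on a next step of the class computed alike allow for that much. This step's own sum, 9.6 kcal/mol, misses its barrier at ωB97M-V/def2-TZVP by 0.5 kcal/mol: within the allowance; without the median added the miss is 0.8 kcal/mol; this step is itself among the 137 steps counted.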